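`C/C(Br)=[C:6]1\[CH2:5][C:2](=O)[O:4]1`

Two bonds of the ring have to break, C5-C6 and C2-O4, and two others rise to double bonds, C5-C2 and O4-C6, in the reaction `C/C(Br)=[C:6]1\[CH2:5][C:2](=O)[O:4]1>>CC(Br)=[C:6]=[O:4].O=[C:2]=[CH2:5]`. The step drawn here, read from left to right, is a [2+2] cycloreversion of a 4-alkylidene beta-lactone to two ketenes. The reactant `C/C(Br)=[C:6]1\[CH2:5][C:2](=O)[O:4]1` holds a four-membered ring of three carbon atoms and one oxygen atom, which run in the sequence C2, O4, C6, C5 and back to C2. C2 is a carbonyl carbon: it carries an oxygen atom outside the ring by a double bond, and single bonds join it to the ring oxygen O4 and to C5. C5 is a methylene carbon with two hydrogen atoms, and it links C2 to C6. C6 has single bonds to O4 and C5, and outside the ring it has a double bond to an unlabelled carbon. That carbon bears a bromine atom and a methyl group. All four labelled atoms are ring atoms, and each of the four ring bonds is on the list of bonds that change. The two bonds that break share no atom, and neither do the two that rise to double bonds. Neither side of the reaction carries a formal charge. The ring opens into two molecules. In `CC(Br)=[C:6]=[O:4]`, O4 is a terminal oxygen on C6, and C6 bears two double bonds, one to O4 and one to the carbon with the bromine atom and the methyl group. In `[CH2:5]=[C:2]=O`, C2 bears two double bonds, one to its carbonyl oxygen and one to C5, and C5 is a terminal methylene carbon. Barriers from the reactant at its lowest located minimum, in electronic energy, in the gas phase, on geometries optimised at B3LYP-D3(BJ)/def2-SVP. This step's barrier reads 50.9 kcal/mol at M06-2X/def2-TZVP and 51.4 kcal/mol at ωB97M-V/def2-TZVP, a move by +0.5 kcal/mol. Of its class 54 steps are computed alike: for them that move has a median of +0.5 kcal/mol, and eight of ten lie between +0.1 kcal/mol and +1.0 kcal/mol: this step lies inside that span. Between M06-2X/def2-TZVP and ωB97M-V/def2-TZVP the class's median move is small, +0.5 kcal/mol: on a next step of this class computed alike it is the allowance that counts: 0.5 kcal/mol around the barrier at M06-2X/def2-TZVP with the median added, as in eight of ten or more of these steps. For this step too the sum came within the allowance: 51.4 kcal/mol, 0.0 kcal/mol from its barrier at ωB97M-V/def2-TZVP; without the median added the miss is 0.5 kcal/mol; this step is one of the 54 steps counted.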